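`CC(=O)c1ccc([C:4](=O)[O:2]/[CH:5]=[CH:9]\[C:6](C)=[O:3])cc1>>CC(=O)c1ccc([C:4](=O)[O:3]/[C:6](C)=[CH:9]\[CH:5]=[O:2])cc1`

`CC(C)(C)[C:4](=O)[O:2]/[CH:5]=[CH:9]\[C:6](C)=[O:3]>>CC(C)(C)[C:4](=O)[O:3]/[C:6](C)=[CH:9]\[CH:5]=[O:2]`

Taken from left to right as drawn, the one reaction is a 1,5-shift of an acyl group between the two oxygens of an enol ester of a 1,3-dicarbonyl compound and so is the other.

The single change between the two members is the group on C4: the 4-acetylphenyl member carries a 4-acetylphenyl group there, the tert-butyl member a tert-butyl group. On the left-hand side of each reaction stands an enol ester. C4 is its ester carbonyl carbon, bonded through O2 to C5, a carbon with one hydrogen that is doubly bonded to C9. C9 is bonded to C6, the carbonyl carbon of a methyl ketone, whose oxygen is O3. On the right-hand side stands an isomeric enol ester. There C4 is bonded through O3 to C6, which bears the methyl group and is doubly bonded to C9, and C5 with O2 forms an aldehyde group. In both members the right-hand side has the new O3-C4 bond, and the O2-C4 bond is gone. Between the two oxygens, C5-O2 rises to a double bond and C6-C9 rises to a double bond; O3-C6 drops to a single bond and C9-C5 drops to a single bond. The changed group sits on C4, an atom whose bonds change, on both sides. Through C4 it is separated by one atom from O2 on the left-hand side and from O3 on the right-hand side. In the 4-acetylphenyl member, C4 is bonded to a carbon of a benzene ring, and the acetyl group stands on the ring carbon opposite, further off. In the tert-butyl member, C4 is bonded to a quaternary carbon bearing three methyl groups.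

A difference of 1.0 kcal/mol or less is too close to call; above that, the lower reaction energy is the more negative or less positive one; a reaction energy is, for both members, the difference between the reactant and the product, each at its lowest located minimum, left-hand side subtracted from right-hand side; reactants and products keep the structures optimised at B3LYP-D3(BJ)/def2-SVP, where their harmonic frequencies are computed as well; what is compared throughout is the reaction energy at B3LYP-D3(BJ)/def2-SVP in the gas phase; zero-point correction means adding, for each molecule, the energy that its harmonic vibrations keep at absolute zero. In electronic energy the reaction energy of the 4-acetylphenyl member is 3.5 kcal/mol and that of the tert-butyl member 1.9 kcal/mol, so that the tert-butyl member lies 1.6 kcal/mol lower. In the zero-point-corrected energy, 3.6 kcal/mol is computed as the reaction energy of the 4-acetylphenyl member, 1.8 kcal/mol as that of the tert-butyl member, so that the tert-butyl member lies 1.8 kcal/mol lower. The tert-butyl member's reaction energy less the 4-acetylphenyl member's equals the energy of an exchange on paper, in which the tert-butyl member's reaction runs forwards and the 4-acetylphenyl member's backwards. On going from electronic energy to the zero-point-corrected energy the reaction energy of the 4-acetylphenyl member shifts by +0.1 kcal/mol, the one of the tert-butyl member by -0.1 kcal/mol; the difference between the two changes by 0.2 kcal/mol, from -1.6 kcal/mol to -1.8 kcal/mol. The count for this class covers 294 pairs built from 224 reactions: the median shift of a reaction energy is 0.3 kcal/mol in size, the median change of a difference 0.1 kcal/mol; eight in ten differences change by 0.3 kcal/mol or less; for the 76 pairs that can be ranked in electronic energy, the ranking in the zero-point-corrected energy is the same in 69, reversed in none and too close to call in 7; this pair was itself counted. If the pair is a new one of this class, the difference in the zero-point-corrected energy can be put equal to the one in electronic energy, a rule that is off by 0.3 kcal/mol or less eight times out of ten; the ranking is kept in 69 of 76 ranked pairs; the 0.1 kcal/mol of a difference compares with 0.3 kcal/mol for a reaction energy on its own: at least double; the counts compare one setting with the other and give no verdict on the harmonic treatment. In this pair the difference changes by 0.2 kcal/mol, within the rule's 0.3 kcal/mol; and the tert-butyl member keeps the lower reaction energy from electronic energy to the zero-point-corrected energy.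

How often such an estimate holds was counted on some computed cases of the class; for further cases it may hold less often.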